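Reading this as someone who makes molecules, I start with the drawing of `C[C@:2]12[C@@H]([N+](=O)[O-])[C@H](C(F)(F)F)[C@H:5]([N:8]=[N:1]1)[N:6]=[N:9]2`. C2 carries a methyl group and C5 carries a hydrogen. The carbon next to C2 holds the nitro group, and the carbon next to C5 holds the trifluoromethyl group. Those two substituted carbons make up one bridge between C2 and C5. The other two bridges are pairs of nitrogens: N1 double-bonded to N8, and N9 double-bonded to N6. So C2 has N1 and N9 as neighbours, and C5 has N8 and N6. Both substituents stand on the carbon bridge, and neither of the nitrogen bridges carries a group.

The reaction as written is `C[C@:2]12[C@@H]([N+](=O)[O-])[C@H](C(F)(F)F)[C@H:5]([N:8]=[N:1]1)[N:6]=[N:9]2>>C[C:2]1=[N:1][N:8]=[CH:5][C@@H](C(F)(F)F)[C@@H]1[N+](=O)[O-].[N:6]#[N:9]`. One nitrogen bridge leaves as a molecule of nitrogen, `N#N`. What stays behind is `CC1=NN=C[C@@H](C(F)(F)F)[C@@H]1[N+](=O)[O-]`, a six-membered ring.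

Two bonds break, C2-N9 and N6-C5. In the ring that stays, C2-N1 rises to a double bond, C5-N8 rises to a double bond, and N8-N1 drops to a single bond. N9-N6 becomes the triple bond of the departing nitrogen molecule.

The two ends of the leaving bridge are tied to different carbons. One carbon has a methyl group and a neighbouring nitro group, and the other has a hydrogen and a neighbouring trifluoromethyl group. That leaves two things open for me. Where on the path does the transition state lie? And do C2-N9 and N6-C5 change together or one after the other?

For the numbers that come now, the level is B3LYP-D3(BJ)/def2-SVP in the gas phase and the energies are given in electronic energy, unless something else is named; a barrier is counted from the minimum at the reactant end of the path. By bond order is meant the Wiberg bond order in the IAO basis, by charge the IAO charge.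

The place to look is at the two carbon-nitrogen bonds that are going to break, and at what the energy is doing while we watch them. At 24% of the stretch of the path in which the bonds change the electronic energy at B3LYP-D3(BJ)/def2-SVP in the gas phase is 7.9 kcal/mol above the minimum at the reactant end of the path, with C2-N9 at 1.78 Å (bond order 0.62), N6-C5 at 1.74 Å (0.65).

Next comes the top of the pass, and the question of where it sits. The transition state comes at 28% of the stretch of the path in which the bonds change, and judged by how far the bond changes have come, the transition state is central. The height of that pass comes out as an 8.1 kcal/mol barrier in electronic energy above the minimum at the reactant end of the path at B3LYP-D3(BJ)/def2-SVP in the gas phase. Beside it stands an 11.1 kcal/mol barrier in electronic energy above the minimum at the reactant end of the path at ωB97M-V/def2-TZVP//B3LYP-D3(BJ)/def2-SVP in the gas phase.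

Over the top, the same two bonds are still the ones to watch, since they are what holds the nitrogen pair to the ring. At 50% of the stretch of the path in which the bonds change the electronic energy at B3LYP-D3(BJ)/def2-SVP in the gas phase is 0.7 kcal/mol above the minimum at the reactant end of the path, with C2-N9 at 2.04 Å (bond order 0.26), N6-C5 at 2.01 Å (0.28).

That brings up the second question, the order of the two breaks, and the place to settle it is the midpoint of each bond's change. C2-N9 is half changed at 33% of the stretch of the path in which the bonds change, and N6-C5 is half changed at 35% of that stretch. Back at the top of the pass, at the transition state, C2-N9 and N6-C5 are about equally far along. Over the whole path, along the path C2-N9 and N6-C5 change together.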